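I start with the bonds in `CN(C)[C:3](=[S:1])[O:2][CH2:5]/[CH:9]=[CH:6]/c1ccc(F)cc1>>CN(C)[C:3]([S:1][C@H:6](c1ccc(F)cc1)[CH:9]=[CH2:5])=[O:2]`: S1-C6 has to form, and O2-C5 has to break. As drawn, from left to right, this step is a [3,3] rearrangement of an O-allylic thiono compound to the S-allylic thiolo compound, drawn as one step. Now I read the left side atom by atom. C3 carries the dimethylamino group, a double bond to S1 and a single bond to O2. O2 is joined to C5, a methylene carbon. C5 is joined to C9, and C9 is double-bonded to C6. C6 carries the fluorophenyl ring. So S1, C3, O2, C5, C9 and C6 make a chain of six atoms, with S1 and C6 at its two ends. Now the right side. S1 is bonded to C6, and the new bond joins the ends of that chain. C6 keeps the fluorophenyl ring. C3 keeps the dimethylamino group. C3-O2 rises to a double bond. S1-C3 drops to a single bond. C5-C9 rises to a double bond. C9-C6 drops to a single bond. That is all the drawing tells me. The rest I take from the calculation.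

I fix my terms now. Here, unless something else is named, an energy here is an electronic energy at B3LYP-D3(BJ)/def2-SVP in the gas phase and a barrier is counted from the minimum at the reactant end of the path. The bond orders are of Wiberg's kind, in the IAO basis. I look at S1 and C6, then at O2 and C5. The point at 4% of the stretch of the path in which the bonds change has an electronic energy at B3LYP-D3(BJ)/def2-SVP in the gas phase of 18.4 kcal/mol above the minimum at the reactant end of the path, with 2.80 Å for S1-C6 (bond order 0.06), 1.56 Å for O2-C5 (0.80).

Where does the transition state lie? The transition state is reached at 30% of the stretch of the path in which the bonds change. What do S1-C6 and O2-C5 measure there? The point at 30% of the stretch of the path in which the bonds change has an electronic energy at B3LYP-D3(BJ)/def2-SVP in the gas phase of 26.3 kcal/mol above the minimum at the reactant end of the path, with 2.66 Å for S1-C6 (bond order 0.25), 1.95 Å for O2-C5 (0.38). How far have the two bonds moved by then, in bond order? The two forming and breaking bonds have made 42% of their change in bond order at the transition state, on average: by that measure (under 40% early, over 60% late) it is central; where it lies on the way, in per cent of the stretch, is another measure. How high is the transition state? The calculation gives a barrier that comes to 26.3 kcal/mol above the minimum at the reactant end of the path, in electronic energy at B3LYP-D3(BJ)/def2-SVP in the gas phase. Beside it stands a barrier that comes to 32.3 kcal/mol above the minimum at the reactant end of the path, in electronic energy at ωB97M-V/def2-TZVP//B3LYP-D3(BJ)/def2-SVP in the gas phase. In the calculation the reacting atoms form a ring of six atoms at the transition state, a chair. The path runs in one stage.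

Do the two bonds change together, or one after the other? Along the path S1-C6 lags behind O2-C5. And where along the stretch does each bond change? O2-C5 is half changed at 26% of the stretch of the path in which the bonds change, and S1-C6 is half changed at 50% of that stretch.

Now I go past the transition state and return to S1-C6 and O2-C5. The point at 99% of the stretch of the path in which the bonds change has an electronic energy at B3LYP-D3(BJ)/def2-SVP in the gas phase of 9.2 kcal/mol above the minimum at the reactant end of the path, with 1.99 Å for S1-C6 (bond order 0.85), 2.65 Å for O2-C5 (0.01). At 99% of that stretch the path is not yet at its end: the energy there lies 14.7 kcal/mol above the minimum at the product end of the path. The step has a -5.5 kcal/mol reaction energy between the minima at the two ends of the path, in electronic energy at B3LYP-D3(BJ)/def2-SVP in the gas phase.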